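The forecaster could see the structures, the bonds that change, the level and the medium, and it had no number from the calculation. Here is the step as drawn: `c1ccc(-[c:3]2o[cH:4][cH:2][cH:1]2)cc1.FC(F)[CH:5]=[O:9]>>FC(F)[C@H:5]1[C@H:4]2O[C@:3](c3ccccc3)([CH:1]=[CH:2]2)[O:9]1`. The step drawn here, read from left to right, is a hetero-Diels-Alder reaction of a diene with a heterodienophile. Partner A is `c1ccc(-[c:3]2[cH:1][cH:2][cH:4]o2)cc1`, which bears C1, C2, C3 and C4, and partner B is `[O:9]=[CH:5]C(F)F`, which bears C5 and O9.

Reading the drawing first: C3 carries the phenyl group, C4 carries only hydrogen, and C5 carries the difluoromethyl group. Two bonds form, C4-C5 and C3-O9. C4-C2 and C1-C3 drop to single bonds, C2-C1 rises to a double bond, and C5-O9 drops to a single bond.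

The forecaster reasoned that the phenyl group and the ring oxygen would stabilise positive charge at C3, so that C3-O9 should lag. The two fluorines should make C5 strongly electrophilic, and C4 should attack it first. The forecaster expected C4-C5 to be a fairly short bond at the saddle point and C3-O9 to be considerably longer. It judged that the cost of breaking up the furan ring should work against the activation of the carbonyl by the difluoromethyl group. The forecaster concluded that the transition state would sit neither clearly early nor clearly late, because the step would release little energy and C4-C5 would already be fairly short.

Geometry first. In the calculation the saddle point has C4-C5 measuring 1.79 Å at the transition state; the forecast of 2.05 Å for C4-C5 was 0.26 Å too long. Across the oxygen end the optimised structure shows C3-O9 measuring 2.10 Å. The forecast of 2.40 Å for C3-O9 was 0.30 Å too long. For scale, the path finishes with C4-C5 measuring 1.57 Å at the product end of the path and C3-O9 measuring 1.46 Å. The saddle point has a single imaginary frequency of 361i cm-1. C4-C5 makes up 56% of the stretching of the two forming bonds in the imaginary mode, and C3-O9 makes up 44% of the stretching of the two forming bonds in the imaginary mode.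

Next, electron bookkeeping, and a note for later on what the terms mean: charges are IAO charges and bond orders are Wiberg bond orders in the IAO basis, at B3LYP-D3(BJ)/def2-SVP. The saddle point shows a bond order of 0.65 for C4-C5 at the transition state and a bond order of 0.30 for C3-O9. C4-C5 has covered 69% of the way to its product bond order, while C3-O9 has covered 34% of the way to its product bond order. On average the two forming bonds stand at 51% of their change in bond order. The blind forecast that the transition state would be central holds: the transition state is central. The path runs in one stage, and along the path C4-C5 changes before C3-O9.

Energies come last, and the convention needs writing down: energies are given in electronic energy at ωB97M-V/def2-TZVP//B3LYP-D3(BJ)/def2-SVP in the gas phase and a barrier is counted from the separated molecules, unless something else is named. Comparing the two sides of the drawn step, the calculation arrives at a -4.4 kcal/mol reaction energy at ωB97M-V/def2-TZVP//B3LYP-D3(BJ)/def2-SVP in the gas phase, in electronic energy, between the separate, relaxed molecules of the two sides. Bending both molecules into their saddle-point shapes has a price, and the balance runs like this: the 28.3 kcal/mol of electronic energy to distort partner A, the 22.4 kcal/mol of electronic energy to distort partner B and the electronic interaction energy of -36.0 kcal/mol between them add up to the barrier of 14.7 kcal/mol in electronic energy above the separated molecules at B3LYP-D3(BJ)/def2-SVP in the gas phase. Split by molecule, the electronic distortion energy of partner A at B3LYP-D3(BJ)/def2-SVP in the gas phase, 28.3 kcal/mol, is larger than that of partner B, 22.4 kcal/mol. The climb to the saddle point comes out as a 16.1 kcal/mol barrier at ωB97M-V/def2-TZVP//B3LYP-D3(BJ)/def2-SVP in the gas phase, in electronic energy, above the separated molecules; the blind forecast of 23.0 kcal/mol for the barrier in electronic energy above the separated molecules at ωB97M-V/def2-TZVP//B3LYP-D3(BJ)/def2-SVP in the gas phase was 6.9 kcal/mol too high.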